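All four paths start from the same two molecules: the bromofuran `Br[c:1]1[cH:7][cH:3]o[cH:8]1` and the imine `c1ccc(/[CH:9]=[N:2]/c2ncco2)cc1`. In the furan ring, bromine is bonded to C1, and C3 and C8 are the two carbons bonded to the ring oxygen. In the imine, C9 carries the phenyl group and is doubly bonded to N2, and N2 carries the oxazole ring. Every path bonds the ring carbons C3 and C8 to the imine atoms C9 and N2, and at the transition state the reacting atoms form a ring of six atoms. In every product, C1-C7 rises to a double bond, while C7-C3, C8-C1 and C9-N2 each drop to a single bond.

The fork lies in which end meets which. The meta paths make C8-C9 and C3-N2, as in `Br[c:1]1[cH:7][cH:3]o[cH:8]1.c1ccc(/[CH:9]=[N:2]/c2ncco2)cc1>>Br[C:1]1=[CH:7][C@@H:3]2O[C@H:8]1[C@@H:9](c1ccccc1)[N:2]2c1ncco1`. The para paths make C3-C9 and C8-N2, as in `Br[c:1]1[cH:7][cH:3]o[cH:8]1.c1ccc(/[CH:9]=[N:2]/c2ncco2)cc1>>Br[C:1]1=[CH:7][C@H:3]2O[C@@H:8]1[N:2](c1ncco1)[C@H:9]2c1ccccc1`. Each pair of bonds comes in an exo and an endo form. That gives four paths: exo meta, endo meta, endo para and exo para.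

Three things are open. How far has each new bond come at its transition state? What barrier does each path have from the common zero? And what sets the four transition states apart?

Start with the new bonds, followed through their bond orders; here by bond order is meant the Wiberg bond order in the IAO basis, by charge the IAO charge, at B3LYP-D3(BJ)/def2-SVP. How far have they come on the exo meta path? C8-C9 has covered 71% of the way to its product bond order at the transition state of the exo meta path, and C3-N2 has covered 33% of the way to its product bond order. And with the same two bonds on the endo meta path? C8-C9 has covered 62% of the way to its product bond order at the transition state of the endo meta path, and C3-N2 has covered 37% of the way to its product bond order. What of the para pair on its endo path? C3-C9 has covered 59% of the way to its product bond order at the transition state of the endo para path, and C8-N2 has covered 40% of the way to its product bond order. And on its exo path? C3-C9 has covered 69% of the way to its product bond order at the transition state of the exo para path, and C8-N2 has covered 33% of the way to its product bond order.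

The next question is the height of each barrier. The level is ωB97M-V/def2-TZVP//B3LYP-D3(BJ)/def2-SVP in the gas phase, the energies are given in electronic energy and a barrier is counted from the separated molecules, unless something else is named. In the calculation, in rising order of the barrier in electronic energy above the separated molecules at ωB97M-V/def2-TZVP//B3LYP-D3(BJ)/def2-SVP in the gas phase: the exo meta path, 19.8 kcal/mol, and the exo para path, 20.8 kcal/mol, about the same; the endo meta path, 23.3 kcal/mol, and the endo para path, 24.3 kcal/mol, about the same.

Set the two exo paths side by side: the barrier in electronic energy above the separated molecules at ωB97M-V/def2-TZVP//B3LYP-D3(BJ)/def2-SVP in the gas phase of the exo meta path and that of the exo para path lie 0.9 kcal/mol apart, which counts as about the same. The exo meta path and the exo para path lie too close to name a winner. Now the endo paths. The barrier in electronic energy above the separated molecules at ωB97M-V/def2-TZVP//B3LYP-D3(BJ)/def2-SVP in the gas phase of the exo meta path lies 3.5 kcal/mol below that of the endo meta path. The barrier in electronic energy above the separated molecules at ωB97M-V/def2-TZVP//B3LYP-D3(BJ)/def2-SVP in the gas phase of the exo meta path lies 4.5 kcal/mol below that of the endo para path. Across the series the calculation finds a range of 4.5 kcal/mol between the lowest and the highest value of the barrier in electronic energy above the separated molecules at ωB97M-V/def2-TZVP//B3LYP-D3(BJ)/def2-SVP in the gas phase in the series.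

Where does each transition state stand along its path? The transition state is central in all four paths. Which new bond has come further? At the transition state of the exo meta path, C3-N2 is less advanced than C8-C9. Likewise, at the transition state of the endo meta path, C8-C9 is further along than C3-N2, and C3-C9 is further along than C8-N2 at the transition state of the exo para path.

What charge does N2 carry at these points? The meta paths show -0.35 e on N2 at the transition state of the exo meta path and -0.33 e on N2 at the transition state of the endo meta path. The para paths show -0.35 e on N2 at the transition state of the exo para path and -0.32 e on N2 at the transition state of the endo para path. And the ring carbon that meets N2? The meta paths show 0.13 e on C3 at the transition state of the exo meta path and 0.14 e on C3 at the transition state of the endo meta path. The para paths show 0.12 e on C8 at the transition state of the exo para path and 0.13 e on C8 at the transition state of the endo para path.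

Finally the products: what energy separates them from the starting molecules? Across the four products, in rising order of the reaction energy in electronic energy between the separate, relaxed molecules of the two sides at ωB97M-V/def2-TZVP//B3LYP-D3(BJ)/def2-SVP in the gas phase: the exo meta path, -6.5 kcal/mol, and the endo meta path, -6.1 kcal/mol, and the endo para path, -5.8 kcal/mol, and the exo para path, -5.5 kcal/mol, about the same.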